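Both reactions start from a four-membered ring with one nitrogen in it and a methyl group on the ring carbon that carries the second substituent, and both end as an open chain. For the first member the change is drawn as `CC(=O)O[C@:8]1(C)[CH2:3][CH:2]=[N:9]1>>CC(=O)O/[C:8](C)=[N:9]/[CH:2]=[CH2:3]`. C3-C8 breaks. C3-C2 rises to a double bond, N9-C8 rises to a double bond, and C2-N9 drops to a single bond. C2 and C3 end up as a vinyl group on N9, and C8 stays attached to N9.

What differs is one group. The acetoxy member, `CC(=O)O[C@:8]1(C)[CH2:3][CH:2]=[N:9]1`, has that group joined to C8 through oxygen. The 4-chlorophenyl member, `C[C@:8]1(c2ccc(Cl)cc2)[CH2:3][CH:2]=[N:9]1`, has it joined to C8 through a ring carbon. C8 is one end of the bond that breaks, and the change therefore sits directly on a reacting atom.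

What has to be known before anything can be said about this group? How high is the barrier in each member? What charge stands at each end of the breaking bond at the saddle point? Where does each step end?

Take the barrier first. Energies are given in electronic energy at ωB97M-V/def2-TZVP//B3LYP-D3(BJ)/def2-SVP in the gas phase and a barrier is counted from the reactant at its lowest located minimum, unless something else is named. From the acetoxy member to the 4-chlorophenyl member the barrier in electronic energy above the reactant at its lowest located minimum at ωB97M-V/def2-TZVP//B3LYP-D3(BJ)/def2-SVP in the gas phase goes up by 2.1 kcal/mol, from 33.3 kcal/mol to 35.4 kcal/mol.

A pair of barriers leaves the saddle points themselves unseen, and a sceptic wants to look at them. Before any charge is read, one definition is needed: by bond order is meant the Wiberg bond order in the IAO basis, by charge the IAO charge, at B3LYP-D3(BJ)/def2-SVP. Where on the path do the two transition states stand? In the calculation, the transition state is central in both members.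

The varied group stands on C8. What charge does that atom carry at the saddle point? The charge on C8 at the transition state of the acetoxy member, 0.35 e, is more positive than that at the transition state of the 4-chlorophenyl member, 0.19 e. The other end of the breaking bond is C3, two bonds away from nothing that was changed except through C8 itself. What charge does C3 carry? The charge on C3 at the transition state of the acetoxy member, -0.38 e, and that at the transition state of the 4-chlorophenyl member, -0.37 e, are about the same.

Next comes the far end of the path, with the ring opened. Where does each member arrive? The reaction energy in electronic energy between the reactant and the product, each at its lowest located minimum at ωB97M-V/def2-TZVP//B3LYP-D3(BJ)/def2-SVP in the gas phase for the acetoxy member, -4.7 kcal/mol, and that for the 4-chlorophenyl member, -5.4 kcal/mol, are about the same.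

One doubt remains for the barriers. Do they hang on the choice of method? The barrier in electronic energy above the reactant at its lowest located minimum at B3LYP-D3(BJ)/def2-SVP in the gas phase for the acetoxy member, 28.8 kcal/mol, is lower than that for the 4-chlorophenyl member, 30.3 kcal/mol.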